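The alkene partner `CC(C)(C)O[CH:2]=[C:4](C)C` has two reacting carbons. C2 carries one hydrogen and the oxygen of the tert-butoxy group, and C4 carries two methyl groups. The second molecule, `[CH2:9]=[N+:7]=[N-:8]`, is diazomethane, a chain of three atoms: the methylene carbon C9, the central nitrogen N7 and the terminal nitrogen N8. The formal charges sit on the two nitrogens, plus on N7 and minus on N8. The two ends of this chain can meet the two alkene carbons in two ways, and each way closes a five-membered ring.

One way is `[CH2:9]=[N+:7]=[N-:8].CC(C)(C)O[CH:2]=[C:4](C)C>>CC(C)(C)O[C@H:2]1[CH2:9][N:7]=[N:8][C:4]1(C)C`: C9-C2 forms and N8-C4 forms, placing the carbon with the two methyl groups on nitrogen. This is the methyl-bearing carbon at nitrogen path. The other way is `[CH2:9]=[N+:7]=[N-:8].CC(C)(C)O[CH:2]=[C:4](C)C>>CC(C)(C)O[C@H:2]1[N:8]=[N:7][CH2:9][C:4]1(C)C`: C9-C4 forms and N8-C2 forms, placing that carbon on C9. This is the methyl-bearing carbon at carbon path, and its product has C2 bonded to both oxygen and nitrogen. In both paths C9-N7 drops to a single bond and C2-C4 drops to a single bond.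

The forecaster reasoned that both partners would be electron-rich and that the empty orbital of the dipole would meet the filled orbital of the alkene. The forecaster thought that the big lobe of that empty orbital should lie on the carbon. It reasoned that the oxygen lone pair would push density onto C4 and would leave C2 as the electrophilic end. The forecaster reasoned that C9 should go onto C4 and N8 onto C2. The adjacent oxygen was thought to stabilise positive character developing at C2. The reverse union was thought to mismatch the polarity of both partners and to cost energy. The forecaster judged that the two methyl groups on C4 would trim this preference and would leave it standing. The forecaster expected that the methyl-bearing carbon at carbon path would have the lower barrier.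

What follows is electronic energy at ωB97M-V/def2-TZVP on geometries from B3LYP-D3(BJ)/def2-SVP in the gas phase, with each barrier counted from the separated molecules, wherever nothing else is named. The blind forecast that the methyl-bearing carbon at carbon path would have the lower barrier does not hold: the barrier in electronic energy above the separated molecules at ωB97M-V/def2-TZVP//B3LYP-D3(BJ)/def2-SVP in the gas phase on the methyl-bearing carbon at carbon path, 21.6 kcal/mol, and that on the methyl-bearing carbon at nitrogen path, 20.9 kcal/mol, are about the same.

On both paths the reacting atoms form a ring of five atoms at the transition state. Bond orders are Wiberg bond orders in the IAO basis and charges are IAO charges, at B3LYP-D3(BJ)/def2-SVP. How far have the new bonds come at that point? On the path that joins C9 to C2, C9-C2 stands at 37% of its change in bond order at the transition state of the methyl-bearing carbon at nitrogen path, and N8-C4 stands at 29% of its change in bond order. On the path that joins C9 to C4, C9-C4 stands at 36% of its change in bond order at the transition state of the methyl-bearing carbon at carbon path, and N8-C2 stands at 29% of its change in bond order. The transition state is early in both paths.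

Now the two barriers can be set side by side: the barrier in electronic energy above the separated molecules at ωB97M-V/def2-TZVP//B3LYP-D3(BJ)/def2-SVP in the gas phase of the methyl-bearing carbon at nitrogen path and that of the methyl-bearing carbon at carbon path lie 0.7 kcal/mol apart, which counts as about the same. The methyl-bearing carbon at nitrogen path and the methyl-bearing carbon at carbon path lie too close to name a winner.

What do the two transition states look like atom by atom? At the methylene carbon, the charge on C9 at the transition state of the methyl-bearing carbon at carbon path, -0.28 e, and that at the transition state of the methyl-bearing carbon at nitrogen path, -0.28 e, are about the same. At the terminal nitrogen, the charge on N8 at the transition state of the methyl-bearing carbon at nitrogen path, -0.12 e, is more positive than that at the transition state of the methyl-bearing carbon at carbon path, -0.15 e. The alkene carbons come next, path by path. The transition state with C9 at C2 has a charge of 0.03 e on C2 at the transition state of the methyl-bearing carbon at nitrogen path beside a charge of -0.02 e on C4. The one with C9 at C4 has a charge of -0.01 e on C4 at the transition state of the methyl-bearing carbon at carbon path beside a charge of 0.02 e on C2.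

Turning to the two ring products, the reaction energy in electronic energy between the separate, relaxed molecules of the two sides at ωB97M-V/def2-TZVP//B3LYP-D3(BJ)/def2-SVP in the gas phase on the methyl-bearing carbon at carbon path, -38.1 kcal/mol, and that on the methyl-bearing carbon at nitrogen path, -37.6 kcal/mol, are about the same. The two transition states also have a second pair of barriers: the barrier in electronic energy above the separated molecules at B3LYP-D3(BJ)/def2-SVP in the gas phase on the methyl-bearing carbon at carbon path, 17.5 kcal/mol, and that on the methyl-bearing carbon at nitrogen path, 17.4 kcal/mol, are about the same.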